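I start with the drawing: `C=C/[CH:5]=[N+:9](/C)[CH2-:8].C[C:4]#[C:7]C(F)F>>C=C[C@@H:5]1[N:9](C)[CH2:8][C:7](C(F)F)=[C:4]1C`. C5 carries a vinyl group. C8 is a plain methylene end. N9 sits between them, bears a methyl group and has the formal positive charge, while C8 has the formal negative one. On the alkyne, C4 bears a methyl group. C7 bears the group that varies. Here it is difluoromethyl. In the other member it is 3-furyl, as in `C[C:4]#[C:7]c1ccoc1`. C5-C4 forms and C8-C7 forms, and a five-membered ring closes. The change sits directly on C7, an atom that gains a bond. That is my fixed point: one group, on a reacting atom.

The forecaster reasoned that the difluoromethyl group would pull density out of the triple bond and lower the alkyne's accepting orbital. The forecaster expected that group to stay compact beside the forming bond. The forecaster expected the 3-furyl ring to lower that orbital somewhat through conjugation and to give density back through its oxygen. The forecaster judged the ring to be the broader group, with a small added cost near the forming ring. The forecaster concluded that the difluoromethyl member would have the lower barrier and guessed a size for the gap.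

Unless something else is named, an energy here is an electronic energy at ωB97M-V/def2-TZVP on geometries from B3LYP-D3(BJ)/def2-SVP in the gas phase and a barrier is counted from the complex of the two partners. The blind forecast that the difluoromethyl member would have the lower barrier holds: the barrier in electronic energy above the complex of the two partners at ωB97M-V/def2-TZVP//B3LYP-D3(BJ)/def2-SVP in the gas phase for the 3-furyl member, 9.2 kcal/mol, is higher than that for the difluoromethyl member, 5.7 kcal/mol. On the size of the gap, the blind forecast of 2.0 kcal/mol for the gap by which the difluoromethyl member would lie below the other, both barriers taken in electronic energy above the complex of the two partners at ωB97M-V/def2-TZVP//B3LYP-D3(BJ)/def2-SVP in the gas phase, came out 1.5 kcal/mol too small, which counts as a hit. Member against member, the barrier in electronic energy above the complex of the two partners at ωB97M-V/def2-TZVP//B3LYP-D3(BJ)/def2-SVP in the gas phase of the difluoromethyl member lies 3.5 kcal/mol below that of the 3-furyl member.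

Now I look at each transition state. Charges are IAO charges and bond orders are Wiberg bond orders in the IAO basis, at B3LYP-D3(BJ)/def2-SVP. The transition state is early in both members. C5 and C8 are the outer ends of the dipole, and each takes one forming bond. I ask how far those bonds have come and what charge these two carbons carry. The two members are about the same in the mean share of their change in bond order that the two forming bonds have made, the charge on C5 and the charge on C8, all at the transition state.

Next I go to the atom with the varied group. The charge on C7 at the transition state of the difluoromethyl member, -0.15 e, is more negative than that at the transition state of the 3-furyl member, -0.10 e. Then I check its alkyne neighbour. The charge on C4 at the transition state of the difluoromethyl member, -0.03 e, is more positive than that at the transition state of the 3-furyl member, -0.06 e.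

How evenly do the two forming bonds change? The synchronicity at the transition state of the difluoromethyl member, 0.79, is smaller than that at the transition state of the 3-furyl member, 0.85.

Where does the step end? The reaction energy in electronic energy between the minima at the two ends of the path at ωB97M-V/def2-TZVP//B3LYP-D3(BJ)/def2-SVP in the gas phase for the 3-furyl member, -74.9 kcal/mol, is higher than that for the difluoromethyl member, -76.6 kcal/mol.

One last pair remains. The 3-furyl member has a barrier of 8.6 kcal/mol in electronic energy above the complex of the two partners at B3LYP-D3(BJ)/def2-SVP in the gas phase for the 3-furyl member. The difluoromethyl member has a barrier of 5.2 kcal/mol in electronic energy above the complex of the two partners at B3LYP-D3(BJ)/def2-SVP in the gas phase for the difluoromethyl member.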